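`C[C:10]([C:7]#N)=[C:2](N)[NH2:3]>>C[C:10]#[C:2]N.N#[C:7][NH2:3]` is the first reaction, and four of its atoms carry labels. C10 is an alkene carbon that bears a methyl group and a cyano group. C7 is the carbon of that cyano group, joined to C10 by a single bond and to its own nitrogen by a triple bond. C2 is the other alkene carbon, and two amino groups stand on it. N3 is the nitrogen of one of these amino groups, and it holds two hydrogens on both sides of the arrow. The reactant `C[C:10]([C:7]#N)=[C:2](N)[NH2:3]` is an open chain with a carbon-carbon double bond at its centre, two amino groups at one end of that bond, and a methyl and a cyano group at the other end. Two bonds break and one forms. C10-C7 breaks, which detaches the cyano carbon from the chain. C2-N3 breaks, which detaches the amino nitrogen from the chain. N3-C7 forms and joins the two detached groups to each other. C2-C10 rises from a double bond to a triple bond. At the transition state the reacting atoms C2, N3, C7 and C10 form a ring of four atoms. The product `C[C:10]#[C:2]N` is an alkyne with the methyl group on C10 and the remaining amino group on C2. The product `N#[C:7][NH2:3]` holds the amino nitrogen N3 directly on the cyano carbon C7. New at the end are a carbon-carbon triple bond and a link between an amino nitrogen and a cyano carbon.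

`C[C:1]1([CH3:9])C[N:11]1[CH3:5]>>C[C:1]1=[N+:11]([CH2-:5])C1.[CH4:9]` is the second reaction, with five named atoms. N11 is the nitrogen of a three-membered ring whose other members are C1 and an unlabelled methylene carbon. C5 is the carbon of the methyl group on N11, and H5 is one of the hydrogens on C5. C1 is the ring carbon that bears two methyl groups, and C9 is the carbon of one of them. The reactant `C[C:1]1([CH3:9])C[N:11]1[CH3:5]` is a saturated cyclic amine, drawn with single bonds throughout and with no formal charge. Here too two bonds break and one forms. C1-C9 breaks, and a methyl group leaves the ring carbon. C5-H5 breaks and C9-H5 forms, by which the hydrogen passes from the methyl group on nitrogen to the departing methyl group. N11-C1 rises to a double bond. At the transition state the reacting atoms C1, C9, H5, C5 and N11 form a ring of five atoms. The product `[CH4:9]` is methane, built from C9 and H5. The product `C[C:1]1=[N+:11]([CH2-:5])C1` keeps the three-membered ring, now with a positive charge on N11, a negative charge on the methylene carbon C5, and one methyl group on C1.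

Read side by side, the drawings show several likenesses. In each reaction a bond between two carbons is cut, a bond within the remaining skeleton goes up by one order, and the departing group picks up a new partner from a neighbouring substituent. The differences are many. One reactant is an unsaturated open chain with three nitrogens, the other a saturated ring with one nitrogen. One pair of products is drawn without formal charges, the other contains a species with two opposite charges on neighbouring atoms. The atom that migrates is a nitrogen with its hydrogens in one case and a single hydrogen in the other. Among the features that such a comparison looks at, in the second reaction a hydrogen is among the atoms whose bonds form or break, in the first reaction none is; both start from one molecule and end as more than one. How high is each barrier, and how does it move from one kind of energy to the next?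

All barriers here stand at ωB97M-V/def2-TZVP on geometries from B3LYP-D3(BJ)/def2-SVP in the gas phase; each barrier is counted from the minimum at the reactant end of the path. Temperature 298.15 K; zero-point and thermal terms from the frequencies at B3LYP-D3(BJ)/def2-SVP. The barrier of the first reaction, kind by kind, in kcal/mol: 97.6 (electronic energy), 94.5 (with zero-point energy), 94.7 (enthalpy), 93.7 (free energy, harmonic, 1 atm), 94.2 (free energy, low modes after Grimme, 1 M). The second reaction's barrier in kcal/mol: electronic energy 99.3; with zero-point energy 93.6; enthalpy 93.9; free energy (harmonic, 1 atm) 93.1; free energy (low modes after Grimme, 1 M) 93.1. What does the zero-point energy do to each barrier? In the calculation, adding zero-point energy moves the second reaction's barrier by -5.7 kcal/mol and the first reaction's by -3.1 kcal/mol: the second reaction's step is the lower by 2.6 kcal/mol. What happens between enthalpy and free energy? There, from enthalpy to free energy (harmonic, 1 atm) the first reaction's barrier shifts by -1.0 kcal/mol and the second's by -0.8 kcal/mol: the two steps are about the same. Where does each zero-point step stand among many other computed reactions of its own kind? Among the 4,051 computed reactions from one molecule with no hydrogen among the atoms whose bonds form or break the zero-point step has a median of -1.8 kcal/mol and its first and last tenth at -3.3 kcal/mol and -0.8 kcal/mol: the first reaction's, -3.1 kcal/mol, lies between these two tenths. The second reaction's zero-point step, -5.7 kcal/mol, lies below the first tenth of the 2,900 computed reactions from one molecule with a hydrogen among the atoms whose bonds form or break: median -3.7 kcal/mol, first and last tenth -5.5 kcal/mol and -2.6 kcal/mol. A move of the standard state from 1 atm to 1 M changes neither free-energy barrier: one species goes in and one saddle point comes out in each reaction. Which barrier stands above the other at each end of the series of energies? Read from one end of the series to the other, the second reaction's barrier is the higher by 1.7 kcal/mol in electronic energy and the lower by 1.1 kcal/mol in free energy (low modes after Grimme, 1 M): the two have changed places. In this pair the zero-point step is the lower where a hydrogen is among the atoms whose bonds form or break, as in 82 of 100 pairs of this kind.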